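What the forecaster could see was the drawing of the step, the bonds that change, the level and the medium; what it could not see was any number from the calculation. The step as drawn is `C[CH3:6].C[C:2](C)(C)[N:7]=O>>C[CH:2](C)C.C[CH2:6][N:7]=O`. Partner A is `C[CH3:6]`, which bears H6 and C6, and partner B is `C[C:2](C)(C)[N:7]=O`, which bears C2 and N7. C6 is a plain carbon of a two-carbon chain and holds H6. C2 carries three methyl groups and is joined to N7, which is doubly bonded to oxygen. Reading the two sides against each other, C6-H6 and C2-N7 break, while C2-H6 and N7-C6 form.

The forecaster pictured C2, H6, C6 and N7 as one ring of four atoms. The forecaster assumed a single motion with no lone pair or pi system lined up to help the hydrogen across. The forecaster argued that so small a ring would give poor overlap for the bridging hydrogen and the bridging nitrogen at once. The three methyl groups on C2 should also get in the way of the incoming carbon. The forecaster judged that such an exchange between saturated carbons would be unfavourable. It guessed its barrier from that picture.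

For the energy balance, the forecaster reasoned that the step would trade a bond from a primary carbon to hydrogen and a bond from a tertiary carbon to nitrogen for the opposite pairing. It reasoned that the new bond to hydrogen would be weaker than the old one and that the new bond to nitrogen would be stronger than the old one. The two effects should largely cancel. A step in such balance should have a central transition state, with H6 roughly midway between C2 and C6. The forecaster expected C2-H6 to be slightly longer than C6-H6 at the saddle point, with both stretched past a normal bond to hydrogen. It reasoned that the more encumbered C2 would hold H6 a little further off.

Now the calculation. Barriers are counted from the separated molecules; unless something else is named they are given in electronic energy, in the gas phase, at ωB97M-V/def2-TZVP//B3LYP-D3(BJ)/def2-SVP. The exchange has to clear a barrier in electronic energy above the separated molecules at ωB97M-V/def2-TZVP//B3LYP-D3(BJ)/def2-SVP in the gas phase that comes to 81.3 kcal/mol. The blind forecast of 75.0 kcal/mol for the barrier in electronic energy above the separated molecules at ωB97M-V/def2-TZVP//B3LYP-D3(BJ)/def2-SVP in the gas phase was 6.3 kcal/mol too low.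

Next, the geometry of the hydrogen transfer. Ethane enters with C6-H6 measuring 1.10 Å at the reactant end of the path, and the path then reaches C6-H6 measuring 1.46 Å at the transition state. The forecast of 1.40 Å for C6-H6 was 0.06 Å too short, which counts as a hit. The new bond to H6 ends up as C2-H6 measuring 1.11 Å at the product end of the path, and on its way there it passes through C2-H6 measuring 1.48 Å at the transition state. The forecast of 1.45 Å for C2-H6 was 0.03 Å too short, which counts as a hit.

The nitrogen has its own pair of bonds to settle. For the bond that N7 gives up, the path runs from C2-N7 measuring 1.52 Å at the reactant end of the path to C2-N7 measuring 2.31 Å at the transition state. For the bond that N7 takes on, the route goes through N7-C6 measuring 2.17 Å to N7-C6 measuring 1.48 Å at the product end of the path.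

The saddle point carries a single imaginary frequency of 1746i cm-1. Looking at that vibration, C6-H6 makes up 51% of the stretching of the four forming and breaking bonds in the imaginary mode, and C2-H6 makes up 49% of the stretching of the four forming and breaking bonds in the imaginary mode. On the nitrogen side, C2-N7 makes up 0% of the stretching of the four forming and breaking bonds in the imaginary mode, and N7-C6 makes up 0% of the stretching of the four forming and breaking bonds in the imaginary mode.

To follow the electrons, note that the charges are IAO charges and the bond orders are of Wiberg's kind, in the IAO basis, at B3LYP-D3(BJ)/def2-SVP. Between the two molecules, partner A has given up 0.12 e of charge at the transition state, and partner B has taken up 0.12 e of charge at the transition state. For the receiving carbon, the path takes us from C2 with a charge of 0.12 e at the reactant end of the path to C2 with a charge of -0.01 e at the transition state. The travelling hydrogen goes from H6 with a charge of 0.11 e at the reactant end of the path to H6 with a charge of 0.18 e at the transition state.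

Among the new bonds, the bond order of C2-H6 at the transition state, 0.34, is smaller than that of N7-C6, 0.42. Among the old ones, the bond order of C6-H6 at the transition state, 0.36, and that of C2-N7, 0.34, are about the same. Counted as a share of the whole change, C6-H6 has covered 63% of the way to its product bond order at the transition state, and C2-H6 has covered 37% of the way to its product bond order. For the nitrogen pair, C2-N7 has covered 64% of the way to its product bond order, and N7-C6 has covered 42% of the way to its product bond order. At the transition state, C2-H6 is less advanced than C6-H6, and at the transition state, C2-N7 and C6-H6 are about equally far along. Along the path the bonds change in one stage, and along the path C6-H6 and C2-H6 change together. The four changes run with a synchronicity of 0.85 at the transition state. On average the four forming and breaking bonds stand at 51% of their change in bond order at the transition state. On the look of the saddle point, the blind forecast that the transition state would be central holds: this is a central transition state.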